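Let me read what is drawn: `C1([C@@H]([N:2]2CCC(CC2)c2c[nH]c3c2cccc3)CNC(C)=O)CCN(CC1)C(=O)/C=C/c1cc(F)c(c(F)c1)F.[CH3:7][Cl:1]>>CC(=O)NC[C@@H](C1CCN(C(=O)/C=C/c2cc(F)c(F)c(F)c2)CC1)[N@+:2]1([CH3:7])CC[C@@H](c2c[nH]c3ccccc32)CC1.[Cl-:1]`. I begin with N2. It carries three carbons: two ring carbons and the stereocentre carbon of the chain. That stereocentre carbon also bears another ring and a methylene with an acetylated nitrogen. N2 has no hydrogen. C7 carries three hydrogens and Cl1. On the right, N2 carries four carbons and a formal positive charge, and Cl1 stands alone as chloride. Two bonds change: N2-C7 forms, C7-Cl1 breaks. In kind, the step is a halide displacement at carbon by a tertiary amine.

Now my questions. How high is the barrier of this step? Is there one number for it, or several for the one saddle point?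

I fix the setting: barriers start from the isolated molecules, as gas-phase electronic energy, if nothing else is said. Both geometries and energies were produced by OrbMol v2 (a neural network potential). The computation shows a 21.9 kcal/mol barrier in electronic energy above the separated molecules. A single initial conformer stands behind the barrier.

That is the bare electronic energy. I move on to the next kind of energy on hand: free energy, with the low modes treated after Grimme. That treatment places each vibration between an oscillator and a free rotor: the softer the vibration, the closer to the rotor. For the same saddle point I now have a 36.7 kcal/mol barrier in free energy (298 K and 1 atm, low modes after Grimme) above the separated molecules. Free energy instead of electronic energy raises the barrier from the separated molecules by 14.8 kcal/mol.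

Next, the zero of the count. Two partners can be counted apart, or as the pair they form. Which zero do I take, and how far apart do the two lie? I return to electronic energy and take the pair: the saddle point carries a 29.7 kcal/mol barrier in electronic energy above the complex of both partners. From the complex of both partners the electronic barrier is 7.8 kcal/mol higher than from the separated molecules. I switch to free energy once more, and the same saddle point carries a 31.9 kcal/mol barrier in free energy above the partners' complex. The potential stands in for ωB97M-V/def2-TZVPD.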